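In `Clc1cccc([C:5]#[N+:7][O-:8])c1.COC(=O)[C:3]#[C:9]C(F)(F)F>>COC(=O)[c:3]1[c:5](-c2cccc(Cl)c2)[n:7][o:8][c:9]1C(F)(F)F`, the bonds to be made are C5-C3 and O8-C9. As drawn, from left to right, this step is a 1,3-dipolar cycloaddition of a nitrile oxide to an alkyne. The nitrile oxide `[O-:8][N+:7]#[C:5]c1cccc(Cl)c1` is built on a chain of three atoms, C5, N7 and O8: C5 is joined to N7 by a triple bond, N7 carries a formal positive charge, and O8, singly bonded to N7, carries a formal negative charge. Beyond the chain, C5 bears a phenyl ring with a chlorine atom meta to C5. The alkyne `COC(=O)[C:3]#[C:9]C(F)(F)F` has its triple bond between C3 and C9. C3 bears a methyl ester group, attached through the carbonyl carbon, and C9 bears a trifluoromethyl group. Each end of the chain finds its own end of the alkyne: C5 bonds to C3, the carbon with the ester group, and O8 bonds to C9, the carbon with the trifluoromethyl group. Nothing has to be broken outright: C5-N7 and C3-C9, each drawn triple in its reactant, are ring bonds in the product `COC(=O)[c:3]1[c:5](-c2cccc(Cl)c2)[n:7][o:8][c:9]1C(F)(F)F`. That product is an isoxazole, a five-membered ring of C3, C5, N7, O8 and C9. Its formal charges are gone: N7 and O8 are neutral as drawn, with O8 bonded to both N7 and C9. One level serves throughout, B3LYP-D3(BJ)/def2-SVP, and the energies are electronic; the geometries are those optimised in the gas phase, and a solvent model enters by single-point energies on them; barriers are heights above the separated molecules. This step has a barrier of 3.9 kcal/mol in the gas phase and one of 4.7 kcal/mol in a conductor-like polarizable continuum model of acetonitrile; the shift with the change of medium is +0.8 kcal/mol. Taking the 285 counted steps of the class together, the same change of medium shifts the barrier by +2.0 kcal/mol in the median, and by +1.1 kcal/mol to +2.9 kcal/mol in eight of ten; this step belongs to those counted and lies below that span. Where a further step of this class comes in, the barrier in the gas phase plus 2.0 kcal/mol serves as the estimate of the one in the conductor-like model of acetonitrile; the margin that goes with the estimate is 0.9 kcal/mol, the farthest that the span runs from its median; such a margin leaves the continuum model's own error aside. Carried out on this step, the rule gives 3.9 kcal/mol plus 2.0 kcal/mol, that is 5.9 kcal/mol; the barrier computed in the conductor-like model of acetonitrile is 4.7 kcal/mol, a distance of 1.2 kcal/mol, outside the margin; the barrier in the gas phase, left as it is, lies 0.8 kcal/mol from the value computed in the conductor-like model of acetonitrile: nearer than the rule's estimate.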